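`FC(F)(F)c1ccc([C@H:2]([F:8])[CH2:4][SiH3:1])cc1`

On C2 of the reactant sit fluorine F8, one hydrogen and a benzene ring that bears a trifluoromethyl group para to C2, and on the neighbouring methylene carbon C4 sits a silyl group, Si1 with its three hydrogens: `FC(F)(F)c1ccc([C@H:2]([F:8])[CH2:4][SiH3:1])cc1>>[F:8][SiH3:1].FC(F)(F)c1ccc([CH:2]=[CH2:4])cc1`. As drawn, from left to right, this step is a four-centre beta-elimination of a 2-substituted ethylsilane. The reactant `[F:8][C@H:2]([CH2:4][SiH3:1])c1ccc(C(F)(F)F)cc1` is a single molecule in which C2 is a stereocentre as drawn, and the chain F8, C2, C4, Si1 places the fluorine and the silicon on adjacent carbons. Two bonds break, C2-F8 and Si1-C4. One bond forms, Si1-F8. C4-C2 rises to a double bond. One molecule gives two: in the fluorosilane `[F:8][SiH3:1]`, Si1 now bears F8 and its three hydrogens, and in the styrene `[CH2:4]=[CH:2]c1ccc(C(F)(F)F)cc1`, the new double bond joins C2, which now bears one hydrogen and the ring, to C4, now a terminal methylene carbon. Counted from the reactant at its lowest located minimum: electronic energies, gas phase, geometries from B3LYP-D3(BJ)/def2-SVP throughout. The barrier of this step: 32.5 kcal/mol at B3LYP-D3(BJ)/def2-SVP; 27.7 kcal/mol at B3LYP-D3(BJ)/def2-TZVP; the move, -4.8 kcal/mol. The 114 steps of its class computed alike show -2.5 kcal/mol in the median for that change, eight of ten between -4.6 kcal/mol and -1.9 kcal/mol: this step lies under the lower end of that span. For a next step of this class computed alike, add the class's median to its barrier at B3LYP-D3(BJ)/def2-SVP and allow 2.1 kcal/mol either way for the barrier at B3LYP-D3(BJ)/def2-TZVP: in the class itself that held for eight of ten or more of the steps. For this step the sum of 32.5 kcal/mol and the median is 30.0 kcal/mol; the barrier at B3LYP-D3(BJ)/def2-TZVP is 27.7 kcal/mol, 2.3 kcal/mol away, outside the allowance; without the median the distance is 4.8 kcal/mol. This step is itself among the 114 steps counted.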